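The forecaster thought at once of a cyclobutane coming apart. The starting material `[H]/N=C1\[O:7][C@H:6]2[CH2:5]C[C@@H]12` has two four-membered rings sharing an edge: one all carbon, the other holding O7 and the carbon that bears the exocyclic imine. C6 sits at the ring fusion, bonded to O7, to C5 and to H6. On going to `[H]/N=C1\[O+:7]=[C-:6][C@H]1C[CH3:5]`, C6-C5 breaks, C6-H6 breaks and C5-H6 forms, so C5 ends as the methyl carbon of an ethyl side chain and C6 keeps only two neighbours, O7 and the other fusion carbon.

The forecaster reasoned that C6 would end up as a carbene centre helped by the lone pair on the neighbouring oxygen. It reasoned that making such a centre from a saturated carbon should cost a great deal of energy even with that help. The forecaster pictured the reverse step as the insertion of this carbene into a methyl carbon-hydrogen bond, and it expected that insertion to need very little push. The forward barrier should then sit only slightly above the product. The forecaster concluded that the transition state would look like the product. It expected the migrating hydrogen to be already closer to C5 than to C6, with the new bond only modestly stretched and the old bond clearly extended.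

Now to what the optimised saddle point looks like, starting with the hydrogen on the move. The new contact appears as C5-H6 at 1.53 Å at the transition state, against C5-H6 at 1.10 Å at the product end of the path. On this distance, the blind forecast of 1.25 Å for C5-H6 at the transition state was 0.28 Å too short. The old bond to the same hydrogen starts as C6-H6 at 1.10 Å at the reactant end of the path and stands as C6-H6 at 1.19 Å at the transition state. The forecast of 1.45 Å for C6-H6 was 0.26 Å too long. The ring bond being opened goes from C6-C5 at 1.54 Å at the reactant end of the path to C6-C5 at 2.18 Å at the transition state.

How far has each bond come in terms of electrons? A word on definitions: the charges are IAO charges and the bond orders are of Wiberg's kind, in the IAO basis, at B3LYP-D3(BJ)/def2-SVP. For the two bonds to hydrogen, C5-H6 stands at 26% of its change in bond order at the transition state, and C6-H6 stands at 28% of its change in bond order. For the carbon-carbon bond, C6-C5 stands at 37% of its change in bond order. The link from C6 to oxygen has a bond order of 1.08 for O7-C6. Over the whole set, the three forming and breaking bonds have made 30% of their change in bond order on average. As for where the saddle point lies along the way, the blind forecast that the transition state would be late does not hold: this is an early transition state.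

That leaves the height of the climb. For the energies, the level is ωB97M-V/def2-TZVP//B3LYP-D3(BJ)/def2-SVP in the gas phase and the energies are given in electronic energy, unless something else is named; a barrier is counted from the minimum at the reactant end of the path. The product end lies at a reaction energy in electronic energy between the minima at the two ends of the path at ωB97M-V/def2-TZVP//B3LYP-D3(BJ)/def2-SVP in the gas phase that comes to 41.3 kcal/mol. With the geometry method itself one gets a barrier of 71.8 kcal/mol in electronic energy above the minimum at the reactant end of the path at B3LYP-D3(BJ)/def2-SVP in the gas phase. A second functional returns a barrier of 75.7 kcal/mol in electronic energy above the minimum at the reactant end of the path at M06-2X/def2-TZVP//B3LYP-D3(BJ)/def2-SVP in the gas phase. The reference value is a barrier of 75.4 kcal/mol in electronic energy above the minimum at the reactant end of the path at ωB97M-V/def2-TZVP//B3LYP-D3(BJ)/def2-SVP in the gas phase. Set against this figure, the blind forecast of 62.0 kcal/mol for the barrier in electronic energy above the minimum at the reactant end of the path at ωB97M-V/def2-TZVP//B3LYP-D3(BJ)/def2-SVP in the gas phase was 13.4 kcal/mol too low. At this level the saddle point also lies further above the product end than the forecaster expected, so the reverse insertion needs more push than was forecast.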